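A forecaster could see the structures of one step and the bonds that change in it. It could see no number of the calculation. The step as drawn is `c1cccc2c1sc(C(N/N=C/c1cc(Br)cc([c:3]1[O-:1])OC)=O)c2Cl.[CH2:8]([Br:2])C=C>>c1(cc([c:3](c(c1)/C=N/NC(=O)c1sc2c(cccc2)c1Cl)[O:1][CH2:8]C=C)OC)Br.[Br-:2]`. The step is a substitution of halide by an aryloxide.

In the substrate O1 is bonded to the ring carbon C3 and carries the negative charge. In the allyl bromide the methylene carbon C8 carries Br2. O1-C8 forms and C8-Br2 breaks, and bromide stands as the second product.

How high should the barrier be? The forecaster reasoned that the vinyl group next to C8 would ease the displacement at that carbon. It thought that bromide would be a good leaving group. The nucleophile was expected to be less favourable. The forecaster argued that the charge on O1 would spread into the ring and the conjugated imine, and it assumed that the ring bromine would pull density away. The forecaster inferred that the allyl bromide might bind unusually well against the hydrazide proton and the ring surface. That binding should be partly lost at the saddle point, and its loss would add to the barrier. The forecaster concluded that these effects would balance at one figure, above that of a bare small alkoxide.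

And how far apart should the atoms stand at the transition state? The forecaster expected the step to release energy, though less than a localised oxyanion would. It pictured a roughly central and somewhat loose transition state. It reasoned that C8-Br2 would be stretched well beyond its reactant length and that O1-C8 would stand well above its product length.

What does the calculation say on the height? Both energies and geometries are those of OrbMol v2, a neural network potential. The scale is gas-phase electronic energy, from the complex of the two partners, where nothing else is named. The step comes out with a 13.7 kcal/mol barrier. The blind forecast of 15.0 kcal/mol for the barrier lay 1.3 kcal/mol too high. The path began from a single initial conformer.

Next comes the saddle point itself. Charges and Wiberg bond orders were taken from GFN2-xTB. The computation shows O1-C8 with a bond order of 0.27 at the transition state and C8-Br2 with a bond order of 0.47. Beside these stands C3-O1 with a bond order of 1.37. The substrate has given up charge at the transition state, and the allyl bromide has taken up charge at the saddle point.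

Now the carbon-bromine distance. The calculation places a C8-Br2 distance of 1.98 Å at the path's reactant end, and the computed saddle point shows a C8-Br2 distance of 2.49 Å at the saddle point. The forecast of 2.35 Å for C8-Br2 lay 0.14 Å too short.

The carbon-oxygen distance remains. The product structure has O1-C8 measuring 1.45 Å at the product end of the path, and the saddle point has O1-C8 measuring 2.05 Å at the saddle point. The guess of 2.03 Å for O1-C8 ended up 0.02 Å too short. The potential approximates ωB97M-V/def2-TZVPD.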